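Four bonds are at stake in `COC(=O)[c:9]1nc[cH:3][n:8][n:1]1.c1csc([C:4]#[CH:2])c1>>COC(=O)[c:9]1nc[cH:3][c:4](-c2cccs2)[cH:2]1.[N:8]#[N:1]`: C9-C2 and C3-C4 form, and C9-N1 and N8-C3 break. The six-membered ring of `COC(=O)[c:9]1nc[cH:3][n:8][n:1]1` holds three nitrogen atoms, and the ester group stands on C9. In `[CH:2]#[C:4]c1cccs1` the thiophene ring stands on C4, and C2 is the terminal alkyne carbon that carries hydrogen. N1 and N8 are neighbours in the ring, and they leave it as `N#N`. The new six-membered ring of `COC(=O)[c:9]1[cH:2][c:4](-c2cccs2)[cH:3]cn1` holds one nitrogen atom, with the ester group on C9 and the thiophene ring on C4. How many minima lie between the two molecules and these products? How high is the saddle point, and how far does the quoted figure move from one kind of energy to the next?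

The step drawn here, read from left to right, is a Diels-Alder reaction of a triazine or pyridazine with an alkyne in which dinitrogen leaves in the same kinetic step. From the saddle point the path followed at this level leads down to the aromatic ring and N2 and passes the bicyclic adduct's geometry without stopping at a minimum.

The height of the saddle point comes next. A barrier is a usable number only once its kind of energy, its zero, its level and its medium are named. Here, energies are given in electronic energy at ωB97M-V/def2-TZVP//B3LYP-D3(BJ)/def2-SVP in the gas phase, unless something else is named, and a barrier is counted from the separated molecules. The calculation assigns the saddle point a barrier in electronic energy above the separated molecules at ωB97M-V/def2-TZVP//B3LYP-D3(BJ)/def2-SVP in the gas phase that comes to 22.0 kcal/mol.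

Zero-point energy is the first term to enter, and the computed figure is a barrier in electronic energy with zero-point energy above the separated molecules at ωB97M-V/def2-TZVP//B3LYP-D3(BJ)/def2-SVP in the gas phase that comes to 22.3 kcal/mol. Going from electronic energy to electronic energy with zero-point energy at B3LYP-D3(BJ)/def2-SVP in the gas phase moves the barrier, counted from the separated molecules, by 0.3 kcal/mol, which counts as about the same. The enthalpy comes next, with a barrier in enthalpy above the separated molecules at ωB97M-V/def2-TZVP//B3LYP-D3(BJ)/def2-SVP in the gas phase that comes to 22.0 kcal/mol. Going from electronic energy to enthalpy at B3LYP-D3(BJ)/def2-SVP in the gas phase moves the barrier, counted from the separated molecules, by 0.0 kcal/mol, which counts as about the same.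

The free energy of activation is the difference in Gibbs free energy between the saddle point and the separated molecules, the quantity that enters a rate expression. The harmonic treatment yields a barrier in free energy (harmonic, 1 atm) above the separated molecules at ωB97M-V/def2-TZVP//B3LYP-D3(BJ)/def2-SVP in the gas phase that comes to 34.6 kcal/mol. Going from electronic energy to free energy (harmonic, 1 atm) at B3LYP-D3(BJ)/def2-SVP in the gas phase raises the barrier, counted from the separated molecules, by 12.6 kcal/mol. The treatment of the low modes is the next choice, and the figure becomes a barrier in free energy (low modes after Grimme, 1 atm) above the separated molecules at ωB97M-V/def2-TZVP//B3LYP-D3(BJ)/def2-SVP in the gas phase that comes to 36.1 kcal/mol. Going from electronic energy to free energy (low modes after Grimme, 1 atm) at B3LYP-D3(BJ)/def2-SVP in the gas phase raises the barrier, counted from the separated molecules, by 14.1 kcal/mol.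

The standard state is the final choice, and the harmonic treatment now has a barrier in free energy (harmonic, 1 M) above the separated molecules at ωB97M-V/def2-TZVP//B3LYP-D3(BJ)/def2-SVP in the gas phase that comes to 32.7 kcal/mol. Going from electronic energy to free energy (harmonic, 1 M) at B3LYP-D3(BJ)/def2-SVP in the gas phase raises the barrier, counted from the separated molecules, by 10.7 kcal/mol. With the low modes after Grimme, that standard state carries a barrier in free energy (low modes after Grimme, 1 M) above the separated molecules at ωB97M-V/def2-TZVP//B3LYP-D3(BJ)/def2-SVP in the gas phase that comes to 34.2 kcal/mol. Going from electronic energy to free energy (low modes after Grimme, 1 M) at B3LYP-D3(BJ)/def2-SVP in the gas phase raises the barrier, counted from the separated molecules, by 12.2 kcal/mol.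

The step closes with a reaction energy of -98.9 kcal/mol in electronic energy between the minima at the two ends of the path at B3LYP-D3(BJ)/def2-SVP in the gas phase. The step shows a reaction energy of -102.4 kcal/mol in electronic energy between the minima at the two ends of the path at ωB97M-V/def2-TZVP//B3LYP-D3(BJ)/def2-SVP in the gas phase.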